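Seeing `C/[CH:4]=[C:8](\O)[CH:2]=O>>C[C@@H:4]1[C:2](=O)[C@@H:8]1O`, the forecaster thought of a ring closure with a hydrogen shift riding on it.

The drawing fixes which atoms take part. One molecule goes in and one comes out. C2 is the aldehyde carbon and carries H2, C8 is the enol carbon and carries the hydroxyl, and C4 is the alkene carbon that carries the methyl group. C2 and C4 are both joined to C8, so the new bond C2-C4 closes a three-membered ring. H2 leaves C2 and settles on C8, which means that C2-H2 breaks and C8-H2 forms. C8-C4 drops to a single bond. The oxygen atoms keep their places: the hydroxyl stays on C8 and the carbonyl oxygen stays on C2, and the methyl group stays on C4, now a ring carbon. The product is drawn as `C[C@@H]1C(=O)[C@@H]1O`.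

The forecaster expected this three-membered ring ketone to sit far above the open conjugated reactant, which would make the step strongly uphill. The forecaster argued that the conjugation between the enol double bond and the carbonyl would be destroyed and left unused. It also reasoned that H2 would have to migrate across the very carbon framework under reorganization. The forecaster concluded that those costs would dominate the barrier. The forecaster reasoned that a strongly uphill step should place its transition state close to the product. A late saddle point should then have C2-C4 already approaching a normal single bond. The forecaster expected C2-H2 to be clearly stretched but unbroken, with H2 between the two carbons.

For the energies, barriers are counted from the minimum at the reactant end of the path; unless something else is named they are given in electronic energy, in the gas phase, at ωB97M-V/def2-TZVP//B3LYP-D3(BJ)/def2-SVP. The overall step carries a 33.0 kcal/mol reaction energy in electronic energy between the minima at the two ends of the path at ωB97M-V/def2-TZVP//B3LYP-D3(BJ)/def2-SVP in the gas phase. The climb to the saddle point comes out as a 91.7 kcal/mol barrier in electronic energy above the minimum at the reactant end of the path at ωB97M-V/def2-TZVP//B3LYP-D3(BJ)/def2-SVP in the gas phase. The blind forecast of 68.0 kcal/mol for the barrier in electronic energy above the minimum at the reactant end of the path at ωB97M-V/def2-TZVP//B3LYP-D3(BJ)/def2-SVP in the gas phase was 23.7 kcal/mol too low.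

The saddle point itself is a true one, with a single imaginary frequency of 1015i cm-1, and the path has a single stage. The three bonds that form or break can now be taken one at a time, beginning with the ring bond. This bond finishes with a C2-C4 distance of 1.47 Å at the product end of the path. The optimised saddle point has a C2-C4 distance of 1.71 Å at the transition state. The forecast of 1.95 Å for C2-C4 was 0.24 Å too long.

The bond that breaks starts from a C2-H2 distance of 1.11 Å at the reactant end of the path, and the saddle point has a C2-H2 distance of 1.26 Å at the transition state. The forecast of 1.38 Å for C2-H2 was 0.12 Å too long. The bond that receives H2 shows a C8-H2 distance of 1.60 Å, against a C8-H2 distance of 1.10 Å at the product end of the path.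

Charges and bond orders complete the description, and the charges are IAO charges and the bond orders are of Wiberg's kind, in the IAO basis, at B3LYP-D3(BJ)/def2-SVP. C2, which gives up H2, carries a charge of 0.22 e on C2 at the reactant end of the path and a charge of 0.20 e on C2 at the transition state. C8, which receives it, carries a charge of 0.15 e on C8 at the reactant end of the path and a charge of 0.19 e on C8 at the transition state.

The saddle point has C2-C4 with a bond order of 0.67, C2-H2 with a bond order of 0.53 and C8-H2 with a bond order of 0.28. Beside them stands C8-C4 with a bond order of 1.09. The mode that crosses the saddle point is the next thing to read. Of the stretching of the three forming and breaking bonds in the imaginary mode, C8-H2 makes up 71%. Of the stretching of the three forming and breaking bonds in the imaginary mode, C2-H2 makes up 28%.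

As for the sequence, along the path C8-H2 lags behind C2-C4, and along the path C2-H2 and C8-H2 change together. In terms of bond order, C2-C4 has covered 67% of the way to its product bond order at the transition state, while C2-H2 has covered 41% of the way to its product bond order. C8-H2 has covered 30% of the way to its product bond order. On average the three forming and breaking bonds stand at 46% of their change in bond order. The blind forecast that the transition state would be late does not hold: the saddle point is central.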